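How does `[CH2:7]=[C:4](C)[CH2:1][O:3][C:9](=[NH:2])C(F)(F)F` turn into `C=C(C)CNC(=O)C(F)(F)F`, how high is the barrier, and in what order do the bonds change?

C9 carries the trifluoromethyl group and stands between O3 and N2, with a double bond to N2, which bears one hydrogen. O3 is joined to the methylene carbon C1. Next to C1 stands C4, which carries a methyl group and a double bond to the methylene end C7. In the product N2 is bound to C7, C9 has its double bond to O3, and C4 has its double bond to C1. The reaction is therefore a shift of the allyl unit from oxygen to nitrogen. N2-C7 forms and O3-C1 breaks. C9-O3 rises to a double bond and N2-C9 drops to a single bond; C1-C4 rises to a double bond and C4-C7 drops to a single bond. The reacting atoms N2, C9, O3, C1, C4 and C7 form a ring of six atoms at the transition state, in a chair shape.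

From these structures the forecaster reasoned that the carbon-oxygen double bond of the product should be much more stable than the carbon-nitrogen double bond of the reactant. The forecaster concluded that the transition state would be central for that reason. The forecaster thought that the trifluoromethyl group would make the stretching of the carbon-oxygen bond at C1 easier and would make N2 less basic. These two effects were expected to roughly balance, and the forecaster inferred that the path would run in a single smooth stage through one transition state. The forecaster expected O3-C1 to run somewhat ahead of N2-C7 because the leaving oxygen would gain amide-like stabilization and the methyl group on C4 would stabilize positive character on the allylic fragment. The height of the barrier was expected to be that of a pericyclic shift with a polarized but not ionic transition state.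

Now the path itself. For its energies, barriers are counted from the minimum at the reactant end of the path; unless something else is named they are given in electronic energy, in the gas phase, at B3LYP-D3(BJ)/def2-SVP. Bond orders are Wiberg bond orders in the IAO basis. Two bonds are the ones to watch along it, N2-C7 and O3-C1. The place to read them is close to the reactant end of the stretch. At 4% of the stretch of the path in which the bonds change the electronic energy at B3LYP-D3(BJ)/def2-SVP in the gas phase is 19.0 kcal/mol above the minimum at the reactant end of the path, with N2-C7 at 2.55 Å (bond order 0.05), O3-C1 at 1.54 Å (0.81).

How high is the top of the path? The climb to the transition state costs a barrier of 32.8 kcal/mol in electronic energy above the minimum at the reactant end of the path at B3LYP-D3(BJ)/def2-SVP in the gas phase. Beside that value stands a barrier of 37.2 kcal/mol in electronic energy above the minimum at the reactant end of the path at ωB97M-V/def2-TZVP//B3LYP-D3(BJ)/def2-SVP in the gas phase. The blind forecast of 30.0 kcal/mol for the barrier in electronic energy above the minimum at the reactant end of the path at B3LYP-D3(BJ)/def2-SVP in the gas phase was 2.8 kcal/mol too low.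

Where does the transition state lie? The transition state comes at 41% of the stretch of the path in which the bonds change. The blind forecast that the transition state would be central holds: judged by how far the bond changes have come, the transition state is central.

Do the bonds change together or one after the other? O3-C1 is half changed at 35% of the stretch of the path in which the bonds change, whereas N2-C7 is half changed at 56% of that stretch. O3-C1 is further along than N2-C7 at the transition state. As to the sequence, the blind forecast that O3-C1 would change before N2-C7 along the path holds: along the path N2-C7 lags behind O3-C1.

The same two bonds are the ones to read on the far side of the transition state. At 74% of the stretch of the path in which the bonds change the electronic energy at B3LYP-D3(BJ)/def2-SVP in the gas phase is 20.0 kcal/mol above the minimum at the reactant end of the path, with N2-C7 at 1.81 Å (bond order 0.73), O3-C1 at 2.30 Å (0.09). For the path as a whole, the blind forecast that the path would run in one stage holds: along the path the bonds change in one stage.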